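`COC(=O)c1ccc([C:4]2=[C:8](Cl)[CH2:2][O:1][C:6](=O)[CH2:7]2)cc1`

A chlorine atom sits on C8 and the group that varies sits on C4, and these two carbons share the ring double bond. C4 carries a 4-(methoxycarbonyl)phenyl group in one member and a formyl group in the other. Both reactants, `COC(=O)c1ccc([C:4]2=[C:8](Cl)[CH2:2][O:1][C:6](=O)[CH2:7]2)cc1` and `O=C[C:4]1=[C:8](Cl)[CH2:2][O:1][C:6](=O)[CH2:7]1`, are six-membered lactones. The carbonyl carbon C6 is bonded to O1 and to C7, O1 is bonded to the methylene carbon C2 on C8, and the methylene carbon C7 is bonded to C4. In the step, two bonds break, C7-C6 and C2-O1, and C6 and O1 leave as carbon dioxide. O1-C6 rises to a double bond, C7-C4 rises to a double bond, C8-C2 rises to a double bond, and C4-C8 drops to a single bond. The varied group stands on C4, an inner carbon of the diene that remains, and C4 is bonded to C7, the carbon that loses C6.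

What the change might do can be estimated from the structures alone. The forecaster reasoned that the small formyl group could stay conjugated with the forming diene. It argued that the formyl group should also drain the negative charge building at C7 as C7-C6 lengthened, but this was a mistake: a group on C4, the middle carbon of the C7-C4-C8 allyl unit, cannot take up such a charge by resonance, though it can pull on it inductively. The forecaster thought that the aryl ring would have to twist out of plane as the diene formed, and that part of its conjugation would be lost. Its remote ester group was thought to withdraw electrons only weakly through the ring. The forecaster concluded that the formyl member would have the lower barrier and that the gap between the two would be clear.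

For the energies that come next, unless something else is named, an energy here is an electronic energy at ωB97M-V/def2-TZVP on geometries from B3LYP-D3(BJ)/def2-SVP in the gas phase, and a barrier is counted from the reactant at its lowest located minimum. The blind forecast that the formyl member would have the lower barrier does not hold: the barrier in electronic energy above the reactant at its lowest located minimum at ωB97M-V/def2-TZVP//B3LYP-D3(BJ)/def2-SVP in the gas phase for the formyl member, 53.1 kcal/mol, is higher than that for the 4-(methoxycarbonyl)phenyl member, 45.8 kcal/mol. On the size of the difference, the blind forecast of 2.0 kcal/mol for the gap by which the formyl member would lie below the other, both barriers taken in electronic energy above the reactant at its lowest located minimum at ωB97M-V/def2-TZVP//B3LYP-D3(BJ)/def2-SVP in the gas phase, came out 9.3 kcal/mol too large. Set member against member, the barrier in electronic energy above the reactant at its lowest located minimum at ωB97M-V/def2-TZVP//B3LYP-D3(BJ)/def2-SVP in the gas phase of the formyl member lies 7.3 kcal/mol above that of the 4-(methoxycarbonyl)phenyl member. The barrier in electronic energy above the reactant at its lowest located minimum at B3LYP-D3(BJ)/def2-SVP in the gas phase for the 4-(methoxycarbonyl)phenyl member, 39.7 kcal/mol, is lower than that for the formyl member, 47.2 kcal/mol.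

C7 is bonded to C4, and the look at the saddle points begins with C7-C6. C7-C6 at the transition state of the 4-(methoxycarbonyl)phenyl member, 1.73 Å, is shorter than that bond at the transition state of the formyl member, 1.80 Å. Across the ring, C2-O1 at the transition state of the 4-(methoxycarbonyl)phenyl member, 2.22 Å, is longer than that bond at the transition state of the formyl member, 2.15 Å. The bond orders are of Wiberg's kind, in the IAO basis, at B3LYP-D3(BJ)/def2-SVP. Counted in these terms, the mean share of their change in bond order that the two breaking bonds have made at the transition state of the 4-(methoxycarbonyl)phenyl member, 52%, and that at the transition state of the formyl member, 54%, are about the same. Within each member the two bonds can be set against each other: at the transition state of the 4-(methoxycarbonyl)phenyl member, C7-C6 is less advanced than C2-O1, and C2-O1 is further along than C7-C6 at the transition state of the formyl member. On how evenly the two bonds change, the synchronicity at the transition state of the formyl member, 0.74, is larger than that at the transition state of the 4-(methoxycarbonyl)phenyl member, 0.63. Along the path, the transition state is central in both members.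

The step ends in carbon dioxide and the dienes `C=C(Cl)C(=C)c1ccc(C(=O)OC)cc1` and `C=C(Cl)C(=C)C=O`. For these two ends of the path, the reaction energy in electronic energy between the separate, relaxed molecules of the two sides at ωB97M-V/def2-TZVP//B3LYP-D3(BJ)/def2-SVP in the gas phase for the 4-(methoxycarbonyl)phenyl member, 1.3 kcal/mol, and that for the formyl member, 1.7 kcal/mol, are about the same.

And the C2-O1 distance at the transition state: does it go along with the barrier?

In this pair the lower barrier in electronic energy above the reactant at its lowest located minimum at ωB97M-V/def2-TZVP//B3LYP-D3(BJ)/def2-SVP in the gas phase goes with the longer C2-O1 distance at the transition state.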